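Which bonds have to be made and broken in `CC(C)O[C-:3]([CH:7]=[CH2:5])[N+:6]#[C:4]C>>CC(C)O[C:3]1=[CH:7][CH2:5][C:4](C)=[N:6]1`? As drawn, from left to right, this step is a 1,5-electrocyclisation of a C-vinyl nitrile ylide.

One bond forms, C4-C5, and none breaks. C3-C7 rises to a double bond, and C7-C5 drops to a single bond. These last two join the same atoms on both sides of the arrow.

What is the molecule on the left? It is an open chain of five heavy atoms, running C5, C7, C3, N6, C4. The formal charges are negative on C3 and positive on N6, and the molecule as a whole is neutral. The chain opens with a vinyl group: C7 bears one hydrogen, and C5, the methylene end, bears two. The link from N6 onward to C4 is drawn as a triple bond.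

What sits at the reacting atoms beside the chain? C3 bears an isopropoxy group, attached through its oxygen. C4 bears a methyl group. N6 carries no group of its own, only its two neighbours in the chain. C7 and C5 carry hydrogens alone.

What is new on the right? C4-C5 closes a five-membered ring of C3, C7, C5, C4 and N6, and the formal charges are gone. C5 is now a ring methylene between C7 and C4. C4 bears its methyl group and a double bond to N6, and the isopropoxy group stands on C3, at the ring's carbon-carbon double bond.

B3LYP-D3(BJ)/def2-SVP for energies, geometries and harmonic frequencies alike, an ideal gas at 298.15 K and 1 atm; in this class one molecule passes through the saddle point, and barriers count from the reactant at its lowest located minimum. Added here are the changes in zero-point energy and thermal enthalpy and the entropy term, which is minus the temperature times the change in entropy. The barrier goes from 10.3 kcal/mol in electronic energy to 11.1 kcal/mol in free energy: by +0.8 kcal/mol. By itself the entropy term is +1.8 kcal/mol: on one molecule's way to the saddle point, translation and nearly all rotation stay as they were. Over 66 counted reactions of the class: a median of +0.7 kcal/mol, -0.2 kcal/mol to +1.0 kcal/mol for four in five; here it lies inside that range. A margin of 0.9 kcal/mol around the electronic barrier plus 0.7 kcal/mol took in at least four in five of these reactions: keep it for a further reaction. This reaction's own sum, 11.0 kcal/mol, misses the computed 11.1 kcal/mol by 0.1 kcal/mol: inside the margin.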